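Let us put `O[C:4](CO[CH:9](O)[OH:6])=[O:2]` on the board and read what sits around the reacting atoms. C4 is the carbon of a carboxylic acid group: it carries the carbonyl oxygen O2, a hydroxyl group and the methylene carbon. That methylene is joined through an ether oxygen to C9. C9 carries the hydrogen H9, one hydroxyl group that stays as it is, and the hydroxyl oxygen O6 with its hydrogen H6.

Now the product, `O[CH:4](CO[C:9](O)=[O:6])[OH:2]`. H9 has left C9 and stands on C4; H6 has left O6 and stands on O2. In bonds: C4-H9 forms and O2-H6 forms, while C9-H9 breaks and O6-H6 breaks. C9-O6 rises to a double bond, and C4-O2 drops to a single bond. The acid end has turned into a carbon with two hydroxyl groups and a hydrogen, and the other end has turned into a carbonic acid monoester. At the saddle point the reacting atoms C4, O2, H6, O6, C9 and H9 form a ring of six atoms.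

We are moving two hydrogens within one molecule. How high is the barrier for that, and how does the number depend on the level that we ask? A convention before any energy: what follows is electronic energy at B3LYP-D3(BJ)/def2-SVP in the gas phase wherever nothing else is named, with each barrier counted from the minimum at the reactant end of the path. The saddle point and the minima on both sides were optimised there, and every other level is a single point on those geometries.

For the step itself we find a 41.5 kcal/mol barrier in electronic energy above the minimum at the reactant end of the path at B3LYP-D3(BJ)/def2-SVP in the gas phase. Across the whole step the calculation has a -8.4 kcal/mol reaction energy in electronic energy between the minima at the two ends of the path at B3LYP-D3(BJ)/def2-SVP in the gas phase.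

We begin the tour with the same basis set and the dispersion term left off, where the result is a 42.2 kcal/mol barrier in electronic energy above the minimum at the reactant end of the path at B3LYP/def2-SVP//B3LYP-D3(BJ)/def2-SVP in the gas phase. As a shift, set against B3LYP-D3(BJ)/def2-SVP, B3LYP/def2-SVP//B3LYP-D3(BJ)/def2-SVP moves the barrier, counted from the minimum at the reactant end of the path, by 0.6 kcal/mol, which counts as about the same, both in electronic energy in the gas phase.

Next on the board is a 47.4 kcal/mol barrier in electronic energy above the minimum at the reactant end of the path at M06-2X/def2-TZVP//B3LYP-D3(BJ)/def2-SVP in the gas phase. Set against B3LYP-D3(BJ)/def2-SVP, M06-2X/def2-TZVP//B3LYP-D3(BJ)/def2-SVP raises the barrier, counted from the minimum at the reactant end of the path, by 5.9 kcal/mol, both in electronic energy in the gas phase.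

What remains is a 46.5 kcal/mol barrier in electronic energy above the minimum at the reactant end of the path at ωB97M-V/def2-TZVP//B3LYP-D3(BJ)/def2-SVP in the gas phase. Set against B3LYP-D3(BJ)/def2-SVP, ωB97M-V/def2-TZVP//B3LYP-D3(BJ)/def2-SVP raises the barrier, counted from the minimum at the reactant end of the path, by 5.0 kcal/mol, both in electronic energy in the gas phase.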